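The bonds, the thiophene and its pair of aryl rings stay the same on both sides of this step. The molecule is `[cH:12]1[c:3](-[c:7]2[cH:10]ccc(OC)[c:8]2[O:6]C)[c:2](-[c:11]2[cH:5]c(OC)c(OC)c(OC)c2)[cH:9]s1`. The moving part is C3-C7, the bond from the thiophene to the dimethoxyphenyl ring, while the trimethoxyphenyl ring hangs on C2 through C11. No bond forms or breaks: this is a rotation around the bond linking two aromatic rings, through the flat form. Around C3-C7, C8 bears a methoxy group, C10 bears a hydrogen, C2 bears an aryl ring and C12 bears a hydrogen. The source of both geometries and energies is a neural network potential named OrbMol v2.

The forecaster, given only the drawing and the motion, first looked at how the edges paired up in the passage and judged it the kind pairing, each large group going past a hydrogen and the aryl never meeting the methoxy. The main cost, in that view, was H10 pressing against the aryl on C2. That aryl could soften the contact by turning to present its face and tilting away, and the thiophene helped by splaying its outer angles wider than a benzene ring does. O6 against H12 looked mild, perhaps even a little attractive, though the methoxy on C8 sat hemmed in by its neighbouring methoxy and could not relax easily. Some gain from the rings sharing electrons when level was thought to pay back a little of the cost. At the start the forecaster pictured the rings strongly twisted to keep off the aryl on C2, yet short of a right angle, and put the barrier above that of a bare aryl thiophene but well under that of a true clash on both edges.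

Keep the drawing beside you and follow the edge that holds the trimethoxyphenyl ring through the crossing. At the transition state C2 faces C10 and C12 faces C8. At the saddle point the angle between the two ring planes comes to 2°; it is about 55° in the form it leaves and about 90° in the form it reaches. The dihedral angle C2-C3-C7-C8 is 179° at the transition state. At the saddle point, where C2 meets C10, C11···H10 is down to 2.23 Å, and on the edge where C12 faces C8, the closest contact at the saddle point is H12···O6 at 2.11 Å. C3-C7 runs from 1.48 Å through 1.49 Å in the transition structure to 1.49 Å. In the form it leaves the angle C3-C7-C8 is 121°, at the saddle point 123°, in the form it reaches 120°. C11-C2 turns as well on the way.

Now for the energy ledger of the whole step. Barriers count from the starting minimum, as gas-phase electronic energy, unless said otherwise. The turn costs a 7.1 kcal/mol barrier in electronic energy. The path started from a single starting conformer. The same crossing also carries a barrier of 8.2 kcal/mol in free energy at 298 K, low modes treated after Grimme. The potential was trained to match ωB97M-V with def2-TZVPD. End minus start comes to 0.4 kcal/mol in electronic energy, and the two count as level. In free energy at 298 K, the end minus the start is 0.4 kcal/mol. The guess for the barrier in electronic energy, 6.5 kcal/mol, turned out 0.6 kcal/mol too low. For the twist at the start the guess, 55°, equals what was computed. A second flat form, C2 beside C8, was left out.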